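`Br[C:3]([CH:6]=[C:9]=[O:4])=[O:2].[CH:5]#[CH:8]>>Br[c:3]1[cH:6][c:9](=[O:4])[cH:8][cH:5][o:2]1`

`CC(=O)OC[C:3](=[O:2])[CH:6]=[C:9]=[O:4].[CH:5]#[CH:8]>>CC(=O)OC[c:3]1[o:2][cH:5][cH:8][c:9](=[O:4])[cH:6]1`

The two reactions drawn here belong to one class: read from left to right, each is a [4+2] cycloaddition of an alpha-oxoketene with an alkyne to a 4H-pyran-4-one.

A single group separates the two drawings: the bromine atom on C3 of the bromo member stands in the acetoxymethyl member as an acetoxymethyl group, attached to C3 through its methylene carbon. The rest of each alpha-oxoketene is the same. C3 carries the carbonyl oxygen O2 and is joined by a single bond to C6, and C6 is double-bonded to C9, the central carbon of the ketene unit, which ends in O4. The partner in both members is acetylene, with C5 and C8 joined by a triple bond.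

Two bonds form in both members: O2-C5 and C9-C8. None of the bonds in the drawing breaks outright. C3-C6 rises to a double bond, while O2-C3 and C6-C9 each drop to a single bond, and C5-C8 is drawn as a double bond in the product. C3 forms no new bond of its own, and the changed group sits on this atom, next to O2 and its new bond to C5. Each product is a six-membered ring holding one oxygen. In it, O2 is the ring oxygen and O4 the carbonyl oxygen on C9.

The barriers are told in electronic energy, in the gas phase; the zero of both barriers is the separated molecules; gaps of 1.0 kcal/mol or less are left uncalled; no structure is optimised anew for either level: the geometries are those of B3LYP-D3(BJ)/def2-SVP.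

At B3LYP-D3(BJ)/def2-SVP the barrier is 16.6 kcal/mol for the bromo member and 15.9 kcal/mol for the acetoxymethyl member; the gap, 0.7 kcal/mol, is too close to call.

The bromo member comes to a barrier of 19.9 kcal/mol at B3LYP-D3(BJ)/def2-TZVP, the acetoxymethyl member to one of 18.8 kcal/mol, a gap of 1.1 kcal/mol with the acetoxymethyl member as the lower.

Between B3LYP-D3(BJ)/def2-SVP and B3LYP-D3(BJ)/def2-TZVP the two barriers move by +3.3 kcal/mol (the bromo member) and +2.9 kcal/mol (the acetoxymethyl member); with its sign, as the acetoxymethyl member's barrier less the bromo member's, the gap reads -0.7 kcal/mol and then -1.1 kcal/mol: a move of 0.4 kcal/mol.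

Among 299 counted pairs that 216 reactions of the class form, barriers move by 3.6 kcal/mol in the median, gaps by 0.3 kcal/mol, each taken without its sign; in eight of ten pairs the gap moves by 0.6 kcal/mol at most; where the gap is called at B3LYP-D3(BJ)/def2-SVP, in 196 pairs, the order holds at B3LYP-D3(BJ)/def2-TZVP in 179, turns in none and is too close to call in 17; the count holds this pair too.

With a further pair of the class in view, take the gap at B3LYP-D3(BJ)/def2-SVP as the estimate of the gap at B3LYP-D3(BJ)/def2-TZVP, usually to within 0.6 kcal/mol; a single barrier is another matter: its median move, 3.6 kcal/mol, is at least twice the gap's, 0.3 kcal/mol; what is counted is how the change of level carries through a pair, not the error of either level.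

Here the gap moves by 0.4 kcal/mol and so lies within the 0.6 kcal/mol that eight of ten keep; at B3LYP-D3(BJ)/def2-SVP the two are too close to call; at B3LYP-D3(BJ)/def2-TZVP the acetoxymethyl member has the lower barrier.

How often such an estimate holds was counted on some computed cases of the class; for further cases it may hold less often.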